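How high is the barrier of this step, and how far does that number differ from one level of theory to another?

Start with the drawing: `O=[N+]([O-])c1ccc(C[C:5]#[CH:1])cc1.C[S:8][OH:2]>>C[S@@:8](/[CH:1]=[CH:5]/Cc1ccc([N+](=O)[O-])cc1)=[O:2]`. On the left, C1 is the alkyne end and bears one hydrogen. C5, its partner in the triple bond, bears a methylene group, and that group leads to a benzene ring with a nitro group in the para position. In the other molecule, S8 carries a methyl group and O2, and H2 sits on O2. Two bonds form, C5-H2 and C1-S8, and O2-H2 breaks. On the right, a double bond joins C1 and C5, and S8 is doubly bonded to O2.

The step drawn here, read from left to right, is a syn addition of a sulfenic acid to an alkyne over five centres, giving the vinyl sulfoxide.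

Two questions are open. How high does the saddle point stand above the separated molecules? What energy lies between the two sides of the step?

The saddle point and the minima on both sides were optimised at B3LYP-D3(BJ)/def2-SVP, and every other level below is a single point on those geometries. Unless something else is named, an energy here is an electronic energy at B3LYP-D3(BJ)/def2-SVP in the gas phase and a barrier is counted from the separated molecules. For the height of the saddle point, the calculation gives a barrier that comes to 9.1 kcal/mol in electronic energy above the separated molecules at B3LYP-D3(BJ)/def2-SVP in the gas phase. Between the two sides lies a -26.5 kcal/mol reaction energy in electronic energy between the separate, relaxed molecules of the two sides at B3LYP-D3(BJ)/def2-SVP in the gas phase.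

Now the single points, and B3LYP/6-31G(d) comes first. Here the saddle point stands at a barrier that comes to 15.8 kcal/mol in electronic energy above the separated molecules at B3LYP/6-31G(d)//B3LYP-D3(BJ)/def2-SVP in the gas phase. The two sides are separated by a -25.4 kcal/mol reaction energy in electronic energy between the separate, relaxed molecules of the two sides at B3LYP/6-31G(d)//B3LYP-D3(BJ)/def2-SVP in the gas phase. How large is the shift against the geometry's own level? In electronic energy in the gas phase, the change from B3LYP-D3(BJ)/def2-SVP to B3LYP/6-31G(d)//B3LYP-D3(BJ)/def2-SVP raises the barrier, counted from the separated molecules, by 6.7 kcal/mol.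

Next comes one functional with two basis sets, beginning with M06-2X/6-311+G(d,p). This single point has a barrier that comes to 18.5 kcal/mol in electronic energy above the separated molecules at M06-2X/6-311+G(d,p)//B3LYP-D3(BJ)/def2-SVP in the gas phase. For the two sides it has a -20.7 kcal/mol reaction energy in electronic energy between the separate, relaxed molecules of the two sides at M06-2X/6-311+G(d,p)//B3LYP-D3(BJ)/def2-SVP in the gas phase. The shift is this: in electronic energy in the gas phase, the change from B3LYP-D3(BJ)/def2-SVP to M06-2X/6-311+G(d,p)//B3LYP-D3(BJ)/def2-SVP raises the barrier, counted from the separated molecules, by 9.4 kcal/mol.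

With the second basis set, M06-2X/def2-TZVP, the calculation arrives at a barrier that comes to 16.6 kcal/mol in electronic energy above the separated molecules at M06-2X/def2-TZVP//B3LYP-D3(BJ)/def2-SVP in the gas phase. The two sides now stand at a -28.5 kcal/mol reaction energy in electronic energy between the separate, relaxed molecules of the two sides at M06-2X/def2-TZVP//B3LYP-D3(BJ)/def2-SVP in the gas phase. In electronic energy in the gas phase, the change from B3LYP-D3(BJ)/def2-SVP to M06-2X/def2-TZVP//B3LYP-D3(BJ)/def2-SVP raises the barrier, counted from the separated molecules, by 7.5 kcal/mol.

One name remains, ωB97M-V/def2-TZVP. The saddle point here shows a barrier that comes to 15.8 kcal/mol in electronic energy above the separated molecules at ωB97M-V/def2-TZVP//B3LYP-D3(BJ)/def2-SVP in the gas phase. Across the step comes a -31.6 kcal/mol reaction energy in electronic energy between the separate, relaxed molecules of the two sides at ωB97M-V/def2-TZVP//B3LYP-D3(BJ)/def2-SVP in the gas phase. In electronic energy in the gas phase, the change from B3LYP-D3(BJ)/def2-SVP to ωB97M-V/def2-TZVP//B3LYP-D3(BJ)/def2-SVP raises the barrier, counted from the separated molecules, by 6.7 kcal/mol.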